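`C[C:8](=[O:2])[N:9](C)[SiH2:3]Cc1ccccc1`

Si3 carries two hydrogens and a benzyl group and is bound to N9 of an amide. N9 also bears a methyl group and is joined to C8, which carries a second methyl group and the carbonyl oxygen O2. On the left-hand side O2 is bound to C8 alone. The reaction as drawn is `C[C:8](=[O:2])[N:9](C)[SiH2:3]Cc1ccccc1>>C/[C:8]([O:2][SiH2:3]Cc1ccccc1)=[N:9]\C`. As drawn, from left to right, this step is a 1,3-shift of a silyl group from nitrogen to oxygen. Si3-O2 forms and Si3-N9 breaks, while C8-O2 drops to a single bond and N9-C8 rises to a double bond. The phenyl ring of the benzyl group and both methyl groups keep all their bonds.

From the structures one would expect silicon to reach oxygen through a ring that binds it to nitrogen and oxygen at once. The forecaster reasoned that the oxygen lone pair would lie close to silicon, and that the ring closure should be available from the geometry at hand. The path should therefore run in a single concerted stage with no plateau. The forecaster pictured silicon pivoting toward the nucleophilic oxygen, and it expected the silicon-oxygen bond to change before the silicon-nitrogen bond. The forecaster reasoned that a stronger silicon-oxygen bond would be set against a carbon-nitrogen double bond weaker than the carbonyl, and that the transition state should sit near the middle of the path. The forecaster argued that the small ring and the partial loss of amide conjugation would both cost energy at the transition state, and that pentacoordinate silicon would keep the barrier below that of a carbon analogue.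

Energies now come in: what follows is electronic energy at B3LYP-D3(BJ)/def2-SVP in the gas phase, with each barrier counted from the minimum at the reactant end of the path, wherever nothing else is named. Throughout, by bond order is meant the Wiberg bond order in the IAO basis, by charge the IAO charge. The bonds to inspect are Si3-O2 and Si3-N9 at silicon. At 2% of the stretch of the path in which the bonds change, the electronic energy at B3LYP-D3(BJ)/def2-SVP in the gas phase is 4.1 kcal/mol above the minimum at the reactant end of the path, with Si3-O2 at 2.47 Å (bond order 0.11), Si3-N9 at 1.80 Å (0.77).

Where does the transition state lie? The transition state is reached at 50% of the stretch of the path in which the bonds change. The blind forecast that the transition state would be central holds: early or late is judged here by the bond orders: on average the two forming and breaking bonds have come 56% of their way at the transition state (early under 40%, late over 60%), which makes it central; the place on the way, in per cent of the stretch, is a second measure.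

How high is the climb? One answer is a barrier of 12.5 kcal/mol at ωB97M-V/def2-TZVP//B3LYP-D3(BJ)/def2-SVP in the gas phase, in electronic energy, above the minimum at the reactant end of the path. The path's own barrier is a barrier of 14.6 kcal/mol at B3LYP-D3(BJ)/def2-SVP in the gas phase, in electronic energy, above the minimum at the reactant end of the path. The blind forecast of 27.0 kcal/mol for the barrier in electronic energy above the minimum at the reactant end of the path at B3LYP-D3(BJ)/def2-SVP in the gas phase came out 12.4 kcal/mol too high. As for the shape of the profile, the blind forecast that the path would run in one stage holds: the path runs in one stage.

Now the sequence. The forecast that Si3-O2 would change before Si3-N9 along the path stays open: the calculation does not settle it.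

The next point again concerns Si3-O2 and Si3-N9. At 74% of the stretch of the path in which the bonds change, the electronic energy at B3LYP-D3(BJ)/def2-SVP in the gas phase is 12.0 kcal/mol above the minimum at the reactant end of the path, with Si3-O2 at 1.78 Å (bond order 0.64), Si3-N9 at 2.28 Å (0.24). From the point at 74% of that stretch the energy has 4.7 kcal/mol yet to fall to the minimum at the product end of the path. The step carries a 7.3 kcal/mol reaction energy at B3LYP-D3(BJ)/def2-SVP in the gas phase, in electronic energy, between the minima at the two ends of the path.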